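Seeing `C[C:4]1([NH2:1])C[CH2:3]1.[O:7]=[CH2:8]>>[H]/[N:1]=[C:4](/C)C[CH2:3][O:7][CH3:8]`, the forecaster thought of a six-center group transfer with the three-membered ring of the amine as the unsaturated partner and formaldehyde as the acceptor. In the drawn structures, partner A is `C[C:4]1([NH2:1])C[CH2:3]1`, which bears H1, N1, C3 and C4, and partner B is `[CH2:8]=[O:7]`, which bears O7 and C8. C4 carries the methyl group and the amino nitrogen N1, and it is a member of the three-membered carbon ring, as is C3. Two bonds form, C3-O7 and C8-H1, and two break, N1-H1 and C3-C4. C4-N1 rises to a double bond and C8-O7 drops to a single bond. The product is an open chain in which O7 joins C3 to C8, and C8 has become a methyl group. The atoms H1, N1, C4, C3, O7 and C8 make up the ring of six at the transition state.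

The forecaster judged that several features would push the barrier up. It reasoned that breaking a carbon-carbon sigma bond would cost much more than breaking a pi bond. The ring was expected to give back its stored energy only partway along the path. It reasoned that the hydrogen would reach the carbonyl carbon in the sense of a hydride, and that the charges would be poorly matched to the electronegativities of the atoms. The forecaster judged that the methyl group on C4 and donation from nitrogen would offer only minor help. The forecaster argued that a strongly exothermic reaction would not pass through a late transition state. Hydrogen transfer and carbon-oxygen bond formation should sit near the midpoint, and the transition state should be central. The hydrogen was expected to stand roughly midway between N1 and C8, slightly closer to nitrogen.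

For the energies that follow, barriers are counted from the separated molecules; unless something else is named they are given in electronic energy, in the gas phase, at B3LYP-D3(BJ)/def2-SVP. The calculation arrives at a 53.4 kcal/mol barrier in electronic energy above the separated molecules at B3LYP-D3(BJ)/def2-SVP in the gas phase. The blind forecast of 48.0 kcal/mol for the barrier in electronic energy above the separated molecules at B3LYP-D3(BJ)/def2-SVP in the gas phase was 5.4 kcal/mol too low. Along the reaction coordinate, the path has a single stage. Pulling the two molecules into their transition-state shapes has a price: the electronic distortion energy of partner A at B3LYP-D3(BJ)/def2-SVP in the gas phase, 65.8 kcal/mol, is larger than that of partner B, 15.9 kcal/mol. Against this stands an electronic interaction energy of -28.4 kcal/mol between the two distorted partners at the transition state at B3LYP-D3(BJ)/def2-SVP in the gas phase.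

For the charges and bond orders below, the charges are IAO charges and the bond orders are of Wiberg's kind, in the IAO basis. Partner A offers the HOMO of partner A at -6.0 eV and the LUMO of partner A at 1.4 eV. Partner B offers the HOMO of partner B at -7.4 eV and the LUMO of partner B at -1.3 eV. Between these orbitals, the gap from the HOMO of partner A to the LUMO of partner B, 4.8 eV, is smaller than the gap from the HOMO of partner B to the LUMO of partner A, 8.7 eV. Across the pair, partner A has given up 0.37 e of charge at the transition state, and partner B has taken up 0.37 e of charge at the transition state.

For the departing hydrogen, the path opens with N1-H1 at 1.02 Å at the reactant end of the path and then comes to N1-H1 at 1.31 Å at the transition state. The forecast of 1.25 Å for N1-H1 was 0.06 Å too short, which counts as a hit. On the receiving side, the optimised structures have C8-H1 at 1.11 Å at the product end of the path and C8-H1 at 1.34 Å at the transition state. The forecast of 1.35 Å for C8-H1 was 0.01 Å too long, which counts as a hit. In the ring, the path opens with C3-C4 at 1.52 Å at the reactant end of the path and then comes to C3-C4 at 2.12 Å at the transition state. The oxygen side shows C3-O7 at 2.12 Å and C3-O7 at 1.41 Å at the product end of the path.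

Bond orders at the transition state then take up the question of how far each change has come. The bond order of C8-H1 at the transition state, 0.46, and that of C3-O7, 0.42, are about the same, and the bond order of C3-C4 at the transition state, 0.31, is smaller than that of N1-H1, 0.44. The two bonds of changing multiplicity show a bond order of 1.52 for C4-N1 at the transition state and a bond order of 1.37 for C8-O7. For the hydrogen in transit, C8-H1 has covered 49% of the way to its product bond order, and N1-H1 has covered 53% of the way to its product bond order. At the transition state, N1-H1 and C8-H1 are about equally far along. Among the heavy atoms, C3-O7 has covered 43% of the way to its product bond order at the transition state, and C3-C4 has covered 67% of the way to its product bond order. At the transition state, C3-O7 is less advanced than C3-C4. On average the four forming and breaking bonds stand at 53% of their change in bond order at the transition state, with a synchronicity of 0.91 at the transition state. The blind forecast that the transition state would be central holds: this is a central transition state. This step's barrier is better taken from ωB97M-V/def2-TZVP, which on the same geometries gives 67.6 kcal/mol.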